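`CC(=O)[C:3]1=[C:6](C)[C@@H:5]2CC[C@H:4]1[C:9]2=[O:1]`

A: An acetyl group sits on C3 and a methyl group on C6, and those two carbons share a ring double bond in the reaction as drawn: `CC(=O)[C:3]1=[C:6](C)[C@@H:5]2CC[C@H:4]1[C:9]2=[O:1]>>CC(=O)[C:3]1=[CH:4]CC[CH:5]=[C:6]1C.[C-:9]#[O+:1]`.

B: What lies next to that double bond?

A: C4 is bonded to C3 and C5 is bonded to C6. Each of these two bridgehead carbons carries one hydrogen. Two methylene groups link C4 to C5 on one side, and the carbonyl carbon C9, with its oxygen O1, links them on the other.

B: So the acetyl group stands next to C4 and the methyl group next to C5. Which bonds have to go?

A: Two bonds break, C5-C9 and C4-C9, and C9 leaves with O1 as carbon monoxide. The ring that stays behind in the product has six members. C5-C6 rises to a double bond, and so does C3-C4. C6-C3 drops to a single bond, and C9-O1 rises to a triple bond. The two methylene groups stand in the product as they stand in the reactant.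

B: Give the step its name.

A: As drawn, from left to right, this step is a cheletropic loss of carbon monoxide from a cyclic ketone to a diene.

B: What would one expect from the structures alone?

A: From the structures one would expect the two bonds to C9 to go in a single pass through one transition state, with no intermediate on the way.

B: Would one of the two bonds be expected to run ahead?

A: The forecaster reasoned that the acetyl group on C3 should support the allylic character developing at C4 as C4-C9 loosens, which is probably mistaken, since C3 is the middle carbon of that allyl unit, where the group can give little support. The forecaster concluded that C4-C9 would run ahead of C5-C9, and it thought the methyl group on C6 would give weaker support to the C5 side.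

B: And the place of the transition state on the path, and its height?

A: The forecaster judged the step to be strongly exothermic, so it expected an early transition state. The forecaster reasoned that conjugation of the acetyl group with the forming diene should ease the barrier.

B: Then let us follow the path from the reactant end. What is there to look at on the climb?

A: The level is B3LYP-D3(BJ)/def2-SVP in the gas phase and the energies are given in electronic energy, unless something else is named; a barrier is counted from the minimum at the reactant end of the path. By bond order is meant the Wiberg bond order in the IAO basis. The two bonds to C9 are the ones to watch, in length and in bond order. 23% into the stretch of the path in which the bonds change, the electronic energy at B3LYP-D3(BJ)/def2-SVP in the gas phase stands at 22.9 kcal/mol above the minimum at the reactant end of the path; C5-C9 is 1.93 Å long (bond order 0.64), C4-C9 is 1.71 Å long (0.80).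

B: Where does the transition state lie?

A: The transition state lies at 51% of the stretch of the path in which the bonds change. On its position, the blind forecast that the transition state would be early does not hold: judged by how far the bond changes have come, the transition state is central.

B: How high is the transition state, then?

A: The climb comes out as a barrier of 35.8 kcal/mol in electronic energy above the minimum at the reactant end of the path at B3LYP-D3(BJ)/def2-SVP in the gas phase. Next to it stands a barrier of 38.7 kcal/mol in electronic energy above the minimum at the reactant end of the path at ωB97M-V/def2-TZVP//B3LYP-D3(BJ)/def2-SVP in the gas phase. The blind forecast of 21.0 kcal/mol for the barrier in electronic energy above the minimum at the reactant end of the path at B3LYP-D3(BJ)/def2-SVP in the gas phase lies 14.8 kcal/mol under the calculated value.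

B: Do the two bridge bonds change together or one after the other?

A: C5-C9 is half changed at 40% of the stretch of the path in which the bonds change, and C4-C9 is half changed at 49% of that stretch. As for the sequence, the blind forecast that C4-C9 would change before C5-C9 along the path has the numbers leaning against it: they put C5-C9 ahead, though not by enough on every measure for a firm call.

B: And the number of stages along the way?

A: The forecast that the path would run in one stage holds: the path has a single stage.

B: What do the two bonds to C9 look like at the transition state?

A: 51% into the stretch of the path in which the bonds change, the electronic energy at B3LYP-D3(BJ)/def2-SVP in the gas phase stands at 35.8 kcal/mol above the minimum at the reactant end of the path; C5-C9 is 2.20 Å long (bond order 0.33), C4-C9 is 2.04 Å long (0.43). At 51% of that stretch the path is not yet at its end: the energy there lies 25.1 kcal/mol above the minimum at the product end of the path. The step carries a 10.7 kcal/mol reaction energy in electronic energy between the minima at the two ends of the path at B3LYP-D3(BJ)/def2-SVP in the gas phase. The forecast of a strongly exothermic step does not hold at this level: the step is uphill in electronic energy.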